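In `COC(=O)C[N+:3](=[CH2:7])[O-:1].C1[CH:5]=[CH:9]1>>COC(=O)C[N:3]1[CH2:7][C@H:5]2C[C@H:9]2[O:1]1`, the group nearest the reacting atoms of `[CH2:7]=[N+:3]([O-:1])CC(=O)OC` sits on N3: a methylene carbon that links N3 to a methyl ester. C7 is an unsubstituted methylene end, double-bonded to N3, and O1 is singly bonded to N3, with a formal negative charge on O1 and a formal positive charge on N3. As drawn, from left to right, this step is a 1,3-dipolar cycloaddition of a nitrone to an alkene. The partner `[CH:9]1=[CH:5]C1` is cyclopropene, a three-membered ring in which C5 and C9 are joined by the double bond, each carries one hydrogen, and the third ring atom is a methylene carbon. Two bonds form, C7-C5 and O1-C9. C7-N3 drops to a single bond, and C5-C9 drops to a single bond. In `COC(=O)C[N:3]1[CH2:7][C@H:5]2C[C@H:9]2[O:1]1`, N3 and O1 carry no formal charge, and N3, C7, C5, C9 and O1 make up a five-membered ring that shares C5-C9 with the three-membered ring. C5 and C9 are drawn as stereocentres. Nothing was optimised in a solvent model: the gas-phase geometries are kept, and the energy in such a model is computed on them as they are; barriers are told in electronic energy, at B3LYP-D3(BJ)/def2-SVP; every barrier is taken from the separated molecules. This step's numbers are for its endo transition state, which lies above the exo one. From a conductor-like polarizable continuum model of acetonitrile to the SMD (solvation model based on density) continuum model of acetonitrile this step's barrier goes from 3.1 kcal/mol to 2.8 kcal/mol: a change of -0.3 kcal/mol. Across the 513 steps counted in this class, this change of model moves the barrier by -0.6 kcal/mol in the median; -1.0 kcal/mol to -0.1 kcal/mol covers eight of ten steps; this step, itself counted, lies within that span. Turning to a further step of this class, its barrier in the conductor-like model of acetonitrile less 0.6 kcal/mol stands for the one in the SMD model of acetonitrile, the margin being 0.5 kcal/mol, the farthest that the span runs from its median; the margin takes up the spread of the shift: how near a continuum model comes to a real solvent is another matter; at 0.5 kcal/mol the margin is over half of the median's 0.6 kcal/mol: the rule says which way the barrier shifts rather than how far. Carried out on this step, the rule gives 3.1 kcal/mol less 0.6 kcal/mol, that is 2.5 kcal/mol, and the calculation in the SMD model of acetonitrile has 2.8 kcal/mol; the two lie 0.3 kcal/mol apart, inside the margin; the barrier in the conductor-like model of acetonitrile, left as it is, lies just as far from the value computed in the SMD model of acetonitrile, 0.3 kcal/mol.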